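Here is today's case, so keep your eye on the labels: `c1(ccc(cc1)Cl)[C@@H](c1ccccc1)N1CCN(CC1)C(=O)/[CH:4]=[CH:3]/c1c(Cl)cccc1.[CH:5]1=[CH:6]C[CH:7]=[CH:2]1>>c1c(ccc(Cl)c1)[C@@H](c1ccccc1)N1CCN(C(=O)[C@H:4]2[C@@H:3]([C@H:7]3[CH:2]=[CH:5][C@@H:6]2C3)c2ccccc2Cl)CC1`.

The forecaster thought that the cyclopentadiene would be a good diene, held in its reactive shape at no conformational penalty. And the substrate, the amide with the alkene? The forecaster judged it a mediocre partner. It reasoned that the piperazine nitrogen would donate into the amide carbonyl and weaken it as an acceptor.

Now read the drawing yourself. C3 carries the chlorinated phenyl ring, C4 carries the amide carbonyl, and in the product C3 is bonded to C7 and C4 to C6. Read left to right, the step is a Diels-Alder reaction.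

What should the aryl group on C3 cost? The forecaster expected that conjugation with the alkene would be partly lost at the saddle point. Substitution at both alkene ends should add hindrance. The forecaster expected the ortho chlorine to twist the ring somewhat and to ease that penalty, and its inductive withdrawal should help slightly. It reasoned that dispersion attraction between the partners would lower the barrier. The forecaster concluded that this barrier would lie between those of simple alkenes and acrylic acceptors.

What about the two new bonds? The forecaster argued that the carbonyl would polarise the alkene and make C3 the more electrophilic end. C3-C7 should then be the more advanced bond. The aryl group was thought to oppose this, because it would hinder C3 and could stabilise developing character there if C4 bonded first. The forecaster assumed that twisting of the amide out of conjugation would weaken the directing effect. It inferred that the two bonds would differ only mildly at the transition state, with C3-C7 the shorter.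

Now to the calculation.

Behind both geometries and energies stands OrbMol v2, which is a neural network potential. The potential imitates ωB97M-V/def2-TZVPD. Geometries and energies both include a correction from a small network trained on similar steps at the potential's target DFT level.

Values are gas-phase electronic energy, counted from the separate molecules.

So how high is the climb? You are looking at a barrier of 10.4 kcal/mol. The blind guess of 18.0 kcal/mol for the barrier ended up 7.6 kcal/mol too high. The step as a whole carries an energy of reaction of -28.3 kcal/mol between the separate, relaxed molecules of the two sides. The path was traced from one initial conformer.

Next, look inside the saddle point. GFN2-xTB provided the Wiberg bond orders and the charges.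

How does charge sit between the partners? The substrate has taken up electron density at the saddle point, and the cyclopentadiene has given up electron density at the transition state.

What of the alkene bond of the substrate? The saddle point has a bond order of 1.42 for C4-C3. Inside the cyclopentadiene ring you find a bond order of 1.44 for C7-C2, a bond order of 1.46 for C5-C6 and a bond order of 1.41 for C2-C5. The two forming bonds show a bond order of 0.36 for C3-C7 and a bond order of 0.31 for C4-C6.

For scale, the product has C3-C7 measuring 1.57 Å at the end of the path and C4-C6 at 1.57 Å at the path's end.

And the saddle point itself? The calculation places C3-C7 at 2.13 Å at the transition state. The guess of 2.17 Å for C3-C7 ended up 0.04 Å too long. Beside it, the optimised structure has a C4-C6 distance of 2.26 Å in the transition structure. The guess of 2.27 Å for C4-C6 came out 0.01 Å too long. The carbonyl group on the alkene lies under the diene (endo), and the other approach is not told here.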